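Exam question: for the step `CC(C)C[C:8]#[N+:3][N-:5]/[CH:4]=[N:9]/C>>CC(C)C[c:8]1[n:9](C)[cH:4][n:5][n:3]1`, which bonds change, where does the transition state lie, and how high is the barrier?

C8 carries the isobutyl group through its methylene end, and it is drawn triply bonded to N3. N3 bears a formal positive charge and its neighbour N5 a formal negative one. C4 carries one hydrogen and is drawn doubly bonded to N9, and N9 carries the methyl group. The atoms C8, N3, N5, C4 and N9 thus form an open chain, with the isobutyl group and the methyl group on its two end atoms.

As drawn, from left to right, this step is a ring closure of an N-imidoyl nitrile imine to a 4H-1,2,4-triazole. The product `CC(C)Cc1nncn1C` holds a five-membered ring.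

One bond forms, C8-N9, and none is drawn as breaking. The other bonds of the chain are redrawn: C8-N3 is triple in the reactant and a ring bond in the product, C4-N9 is double and then a ring bond, and N5-C4 is single and then a ring bond. This leaves three questions. How far has C8-N9 come at the transition state? What has happened meanwhile to the bonds of the chain? Do the two atoms of the new bond change in charge on the way there?

Geometry comes first. The optimised saddle point has a single imaginary frequency of 213i cm-1 and C8-N9 at 2.46 Å at the transition state, and the same bond stands in the ring with C8-N9 at 1.38 Å at the product end of the path.

For the electronic picture, by bond order is meant the Wiberg bond order in the IAO basis, by charge the IAO charge, at B3LYP-D3(BJ)/def2-SVP. The new bond has a bond order of 0.20 for C8-N9 at the transition state, and C8-N9 has covered 12% of the way to its product bond order. The bonds of the chain show a bond order of 2.26 for C8-N3, a bond order of 1.22 for N5-C4 and a bond order of 1.71 for C4-N9.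

And the charges? The calculation has 0.08 e on C8 at the reactant end of the path and 0.14 e on C8 at the transition state. At the other end of the new bond stand -0.37 e on N9 at the reactant end of the path and -0.35 e on N9 at the transition state.

Where does this point lie between reactant and product? The transition state is early. The path has a single stage.

Now the energies. The setting, unless another is named: electronic energy, ωB97M-V/def2-TZVP//B3LYP-D3(BJ)/def2-SVP, the gas phase, with a barrier measured from the reactant at its lowest located minimum.

How high is the climb to this saddle point? The step has a barrier of 5.5 kcal/mol above the reactant at its lowest located minimum, in electronic energy at ωB97M-V/def2-TZVP//B3LYP-D3(BJ)/def2-SVP in the gas phase.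

Where does the step end? The triazole stands at the close of the path with a -59.2 kcal/mol reaction energy between the reactant and the product, each at its lowest located minimum, in electronic energy at ωB97M-V/def2-TZVP//B3LYP-D3(BJ)/def2-SVP in the gas phase.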